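`C[N+:3]([C-:9](c1ccccc1F)[CH:6]=[CH2:7])=[CH2:2]>>C[N:3]1[C:9](c2ccccc2F)=[CH:6][CH2:7][CH2:2]1`

`C[N+:3]([C-:9](OC(F)(F)F)[CH:6]=[CH2:7])=[CH2:2]>>C[N:3]1[C:9](OC(F)(F)F)=[CH:6][CH2:7][CH2:2]1`

The pair shown is made of two reactions of a single class: each time, from left to right as drawn, a 1,5-electrocyclisation of a C-vinyl azomethine ylide.

The single change between the two structures is the group on C9: the 2-fluorophenyl member has a 2-fluorophenyl ring there, joined through a ring carbon, with the fluorine on the neighbouring ring carbon, and the trifluoromethoxy member has a trifluoromethoxy group, joined through its oxygen. On the left-hand side of each reaction stands an open chain of C2, N3, C9, C6 and C7, with an N3-C2 double bond, a C6-C7 double bond, a formal positive charge on N3 and a formal negative charge on C9. On the right-hand side stands a neutral five-membered ring of the same atoms. In both members the new bond is C2-C7, which closes the ring. N3-C2 drops to a single bond, C6-C7 drops to a single bond, and C9-C6 rises to a double bond; the two formal charges are gone. The changed group sits on C9 on both sides: an atom whose bond to C6 changes, next to N3 and C6, and joined to C7 through C6.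

Right-hand side less left-hand side, taken between the reactant and the product, each at its lowest located minimum: that is either member's reaction energy; reaction energies are ranked with their signs, the more negative being the lower, and not ranked at 1.0 kcal/mol or less apart; only the medium changes; the reaction energies stay electronic and at B3LYP-D3(BJ)/def2-SVP; structures are not part of the comparison: reactants and products are the gas-phase ones in both media.

In the gas phase the reaction energy of the 2-fluorophenyl member is -36.6 kcal/mol and that of the trifluoromethoxy member -38.6 kcal/mol; the difference comes to 2.0 kcal/mol, and the lower value belongs to the trifluoromethoxy member.

The reaction energies in a conductor-like polarizable continuum model of toluene are -36.1 kcal/mol (the 2-fluorophenyl member) and -36.8 kcal/mol (the trifluoromethoxy member): too close to call, the difference being 0.7 kcal/mol.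

The trifluoromethoxy member's reaction energy less the 2-fluorophenyl member's equals the energy of an exchange on paper, in which the trifluoromethoxy member's reaction runs forwards and the 2-fluorophenyl member's backwards.

The 2-fluorophenyl member's reaction energy shifts by +0.5 kcal/mol between the gas phase and the conductor-like model of toluene; the trifluoromethoxy member's shifts by +1.8 kcal/mol; the difference was -2.0 kcal/mol and becomes -0.7 kcal/mol: a change of 1.3 kcal/mol.

In this class, where 154 pairs of 112 reactions are counted, 0.4 kcal/mol is the median size of a difference's change, 0.8 kcal/mol that of a reaction energy's shift; in eight pairs out of ten the change is 0.7 kcal/mol or less; 132 pairs can be ranked in the gas phase, and in the conductor-like model of toluene the ranking is unchanged in 125, reversed in none and lost, as too close, in 7; this pair is one of the pairs counted for the class.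

On a further pair from this class, the difference in the conductor-like model of toluene can be put equal to the one in the gas phase, a rule that is off by 0.7 kcal/mol or less eight times out of ten; of the 132 ranked pairs the ranking survives in 125; for a single reaction energy the median shift is 0.8 kcal/mol: at least twice a difference's 0.4 kcal/mol; agreement between the two settings is counted; the accuracy of the continuum model is a separate matter.

Carried over unchanged, this pair's difference would be off by 1.3 kcal/mol, outside the 0.7 kcal/mol allowed; and a ranking is possible in the gas phase (the trifluoromethoxy member lower) but not in the conductor-like model of toluene.

How often such an estimate holds was counted on some computed cases of the class; for further cases it may hold less often.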